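What exactly is meant by "the barrier" of this step, and how high is it?

Good question, and we start with the drawing: `C[C:2]1=[C:8](F)[CH2:10][CH:9]=[CH:7][CH2:4]1>>C[c:2]1[c:8](F)[cH:10][cH:9][cH:7][cH:4]1.[H][H]`. The ring has six atoms. C4 and C10 are the two ring carbons that give up hydrogen, H4 from C4 and H10 from C10. The methyl group sits on C2, next to C4. The fluorine sits on C8, next to C10. Neither group stands on a carbon that loses hydrogen. C8-C2 and C7-C9 are drawn double in the reactant. The C4-H4 and C10-H10 bonds break, and the H10-H4 bond forms.

The step drawn here, read from left to right, is a loss of dihydrogen from a cyclohexa-1,4-diene to an arene.

From these structures alone, what would one expect? The forecaster pictured a concerted step with six electrons moving in a cycle. The forecaster reasoned that two carbon-hydrogen bonds, mistakenly taken as strong though they are doubly allylic and so weak for their kind, must be largely broken before the hydrogen-hydrogen bond and the aromatic ring develop. The forecaster judged the methyl group and the fluorine to be peripheral. The barrier should then lie close to that of the unsubstituted diene. For the overall energy, the forecaster reasoned that aromatization supplies the driving force. The forecaster argued that trading two carbon-hydrogen bonds for one hydrogen-hydrogen bond would nearly cancel that gain. The step should be close to thermoneutral and on the uphill side, with the substituents having hardly any effect.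

Now to your first question. One saddle point can carry several numbers, all of them correct, depending on what is chosen as the measure. Here is our convention: barriers are counted from the reactant at its lowest located minimum; unless something else is named they are given in electronic energy, in the gas phase, at ωB97M-V/def2-TZVP//B3LYP-D3(BJ)/def2-SVP.

The calculation puts this step at a 54.0 kcal/mol barrier in electronic energy above the reactant at its lowest located minimum at ωB97M-V/def2-TZVP//B3LYP-D3(BJ)/def2-SVP in the gas phase.

The blind forecast of 43.0 kcal/mol for the barrier in electronic energy above the reactant at its lowest located minimum at ωB97M-V/def2-TZVP//B3LYP-D3(BJ)/def2-SVP in the gas phase came out 11.0 kcal/mol too low.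

Now keep the structures and change only the way they are scored: with the saddle point and the minima on both sides kept as optimised at B3LYP-D3(BJ)/def2-SVP, the barrier in electronic energy above the reactant at its lowest located minimum in the gas phase comes to 50.2 kcal/mol at B3LYP-D3(BJ)/def2-SVP, 53.0 kcal/mol at B3LYP-D3(BJ)/6-31G(d), 56.0 kcal/mol at M06-2X/6-31G(d), 50.3 kcal/mol at PBE0-D3(BJ)/def2-SVP and 54.0 kcal/mol at ωB97M-V/def2-TZVP.

Each of those can also be read as a shift from the starting level. Take the first of them: in electronic energy in the gas phase, the change from B3LYP-D3(BJ)/def2-SVP to B3LYP-D3(BJ)/6-31G(d)//B3LYP-D3(BJ)/def2-SVP raises the barrier, counted from the reactant at its lowest located minimum, by 2.8 kcal/mol.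

The next comparison is this one: in electronic energy in the gas phase, the change from B3LYP-D3(BJ)/def2-SVP to M06-2X/6-31G(d)//B3LYP-D3(BJ)/def2-SVP raises the barrier, counted from the reactant at its lowest located minimum, by 5.8 kcal/mol.

The third comparison completes the set: in electronic energy in the gas phase, the change from B3LYP-D3(BJ)/def2-SVP to PBE0-D3(BJ)/def2-SVP//B3LYP-D3(BJ)/def2-SVP moves the barrier, counted from the reactant at its lowest located minimum, by 0.1 kcal/mol, which counts as about the same.

Solvent comes last, with two continuum models for each of two media. For the polar medium, going from the gas phase to a conductor-like polarizable continuum model of acetonitrile at B3LYP-D3(BJ)/def2-SVP, in electronic energy, moves the barrier, counted from the reactant at its lowest located minimum, by 0.2 kcal/mol, which counts as about the same; going from the gas phase to the SMD (solvation model based on density) continuum model of acetonitrile at B3LYP-D3(BJ)/def2-SVP, in electronic energy, moves the barrier, counted from the reactant at its lowest located minimum, by 0.1 kcal/mol, which counts as about the same.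

For the other medium, going from the gas phase to a conductor-like polarizable continuum model of toluene at B3LYP-D3(BJ)/def2-SVP, in electronic energy, moves the barrier, counted from the reactant at its lowest located minimum, by 0.1 kcal/mol, which counts as about the same; going from the gas phase to the SMD (solvation model based on density) continuum model of toluene at B3LYP-D3(BJ)/def2-SVP, in electronic energy, moves the barrier, counted from the reactant at its lowest located minimum, by 0.3 kcal/mol, which counts as about the same.

That leaves the place where the step leads.

The path ends with a reaction energy in electronic energy between the minima at the two ends of the path at ωB97M-V/def2-TZVP//B3LYP-D3(BJ)/def2-SVP in the gas phase that comes to 1.7 kcal/mol.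

It also carries a reaction energy in electronic energy between the minima at the two ends of the path at B3LYP-D3(BJ)/def2-SVP in the gas phase that comes to -1.0 kcal/mol.

The calculation adds a reaction energy in electronic energy between the separate, relaxed molecules of the two sides at ωB97M-V/def2-TZVP//B3LYP-D3(BJ)/def2-SVP in the gas phase that comes to 2.9 kcal/mol.

The blind forecast of 3.0 kcal/mol for the reaction energy in electronic energy between the separate, relaxed molecules of the two sides at ωB97M-V/def2-TZVP//B3LYP-D3(BJ)/def2-SVP in the gas phase came out 0.1 kcal/mol too high, which counts as a hit.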